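Which groups sit on the reacting atoms in `Fc1ccccc1[C:8]#[N+:2][S-:1].CC(C)(C)[C:7]#[CH:5]>>CC(C)(C)[c:7]1[c:8](-c2ccccc2F)[n:2][s:1][cH:5]1`?

As drawn, from left to right, this step is a 1,3-dipolar cycloaddition of a nitrile sulfide to an alkyne.

What does the nitrile sulfide bring? In `Fc1ccccc1[C:8]#[N+:2][S-:1]`, C8 carries a phenyl ring, and that ring bears fluorine at the ortho position, on the ring carbon next to the point of attachment. C8 is triply bonded to N2, which has a formal positive charge. N2 is bonded to S1, which has a formal negative charge. S1 is the end of the chain and carries no substituent.

What does the alkyne bring? In `[CH:5]#[C:7]C(C)(C)C`, the triple bond joins C7 and C5. C7 carries a tert-butyl group, attached through its quaternary carbon. C5 is the terminal alkyne carbon and carries one hydrogen.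

Which atoms become joined? Two bonds form. C8-C7 links the carbon of the nitrile sulfide to the alkyne carbon with the tert-butyl group. S1-C5 links the sulfur to the alkyne carbon with the hydrogen. No bond breaks.

What becomes of the two triple bonds? C8-N2 and C7-C5 are each drawn as a triple bond on the left and as a ring bond on the right.

What is new in the product? In `CC(C)(C)[c:7]1[cH:5][s:1][n:2][c:8]1-c1ccccc1F`, a five-membered ring runs through S1, N2, C8, C7 and C5. C7 now bears the tert-butyl group and C8 the fluorinated phenyl ring, while C5 keeps its hydrogen. The formal charges on N2 and S1 are gone.

Geometries from B3LYP-D3(BJ)/def2-SVP; on them electronic energies in the gas phase, barriers from the separated molecules. This step's barrier is 11.7 kcal/mol at B3LYP-D3(BJ)/def2-SVP and 14.6 kcal/mol at B3LYP-D3(BJ)/def2-TZVP: it moves by +2.9 kcal/mol. Of its class 298 steps are computed alike: for them that move has a median of +2.4 kcal/mol, and eight of ten lie between +1.8 kcal/mol and +3.4 kcal/mol: this step lies inside that span. For a next step of this class computed alike: add the class's median to the barrier at B3LYP-D3(BJ)/def2-SVP and allow for 1.0 kcal/mol: so near the sum came to the barrier at B3LYP-D3(BJ)/def2-TZVP in eight of ten or more of these steps. This step's own sum, 14.1 kcal/mol, misses its barrier at B3LYP-D3(BJ)/def2-TZVP by 0.5 kcal/mol: within the allowance.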